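`COC(=O)C[C:3]1(CC(=O)OC)[N:1]=[N:6][CH2:8][S:7]1`

A: Two bonds have to break, C8-N6 and N1-C3, and no pair of atoms is drawn with a new bond between them: `COC(=O)C[C:3]1(CC(=O)OC)[N:1]=[N:6][CH2:8][S:7]1>>COC(=O)C[C-:3](CC(=O)OC)[S+:7]=[CH2:8].[N:1]#[N:6]`.

B: What does the left side hold?

A: The reactant `COC(=O)C[C:3]1(CC(=O)OC)[N:1]=[N:6][CH2:8][S:7]1` is a five-membered ring with one sulfur, two nitrogens and two carbons. C3 stands between N1 and S7 and carries two arms, each a methylene joined to an ester group. C8 is a methylene between N6 and S7. N1 and N6 are joined by a double bond.

B: And the right side?

A: It holds `[N:1]#[N:6]` and `[CH2:8]=[S+:7][C-:3](CC(=O)OC)CC(=O)OC`. In the first of these, N1 and N6 are joined by a triple bond. In the second, S7 is still bonded to both C3 and C8, C3 bears the negative charge, S7 bears the positive charge, and C8-S7 rises to a double bond.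

B: The step drawn here, read from left to right, is a loss of dinitrogen from a 2,5-dihydro-1,3,4-thiadiazole to a reactive thiocarbonyl ylide, which goes on to a thiirane in the Barton-Kellogg olefination.

A: With N1-C3 broken, C3 keeps S7 and its two arms. With C8-N6 broken, C8 keeps S7 and its two hydrogens. No bond of the ester groups is drawn as changing.

B: Then we can follow the two bonds along the path. What are the terms for the numbers?

A: For the energies, the level is B3LYP-D3(BJ)/def2-SVP in the gas phase and the energies are given in electronic energy, unless something else is named; a barrier is counted from the minimum at the reactant end of the path. For the bonds, by bond order is meant the Wiberg bond order in the IAO basis. Take C8-N6 and N1-C3 in the calculation: once 2% of the stretch of the path in which the bonds change lies behind, the electronic energy at B3LYP-D3(BJ)/def2-SVP in the gas phase has come to 7.3 kcal/mol above the minimum at the reactant end of the path; C8-N6 measures 1.48 Å (bond order 0.99), N1-C3 measures 1.62 Å (0.88).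

B: Where does the transition state lie?

A: The transition state lies at 42% of the stretch of the path in which the bonds change.

B: How high is it?

A: The climb comes out as a barrier of 26.6 kcal/mol at B3LYP-D3(BJ)/def2-SVP in the gas phase, in electronic energy, above the minimum at the reactant end of the path. Next to that stands a barrier of 30.5 kcal/mol at ωB97M-V/def2-TZVP//B3LYP-D3(BJ)/def2-SVP in the gas phase, in electronic energy, above the minimum at the reactant end of the path.

B: How far have the two breaking bonds changed at that point?

A: The two breaking bonds have made 53% of their change in bond order at the transition state, on average: by that measure (under 40% early, over 60% late) it is central; where it lies on the way, in per cent of the stretch, is another measure.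

B: Where do I look beyond the transition state?

A: Look at C8-N6 and N1-C3 once more: once 75% of the stretch of the path in which the bonds change lies behind, the electronic energy at B3LYP-D3(BJ)/def2-SVP in the gas phase has come to 17.7 kcal/mol above the minimum at the reactant end of the path; C8-N6 measures 2.48 Å (bond order 0.14), N1-C3 measures 2.38 Å (0.14). At 75% of that stretch the path is not yet at its end: the energy there lies 11.3 kcal/mol above the minimum at the product end of the path. The calculation gives a reaction energy of 6.4 kcal/mol at B3LYP-D3(BJ)/def2-SVP in the gas phase, in electronic energy, between the minima at the two ends of the path. B3LYP-D3(BJ)/def2-SVP puts this step's reaction energy too high: on the same geometries ωB97M-V/def2-TZVP gives +3.5 kcal/mol.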